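The bonds to make and break are named by the labels in `[H]/N=[C:2](\N)[O:6]O.C[CH:1]=[CH2:5]>>[H]/N=[C:2](\N)[C@@H:1](C)[CH2:5][O:6]O`: C1-C2 and C5-O6 are made, C2-O6 is broken. This step is classed by the bonds that change in it: a carbon-carbon bond forms, a carbon-oxygen bond forms, a carbon-oxygen bond breaks and a carbon-carbon double bond becomes a single bond; the other members are steps that start from two molecules, taken from a public data set and computed anew, that share this pattern. The sorting looks at the changing bonds and at which of them share an atom, at nothing beyond in the molecules; the members hold up to 10 non-hydrogen atoms.

One molecule is built on a single carbon, C2, which bears no hydrogen. C2 carries a doubly bonded nitrogen with its hydrogen, an amino group and O6, and O6 carries the second oxygen of a hydroperoxy group, which ends in a hydrogen. The other molecule is propene. Its inner alkene carbon, C1, bears the methyl group and one hydrogen, and its methylene end, C5, bears two hydrogens. Neither molecule carries a formal charge as drawn. The alkene carbons take one new partner each: C1 takes C2, and C5 takes O6. C1-C5 drops to a single bond. At the saddle point, the reacting atoms C1, C2, O6 and C5 form a ring of four atoms. The product is an open chain: C1 is now a stereocentre, drawn as a single hand, bearing C2, C5, the methyl group and one hydrogen; C5 is a methylene carrying the hydroperoxy group through O6; C2 has carbon in place of oxygen beside its two nitrogens.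

Geometries from B3LYP-D3(BJ)/def2-SVP; on them electronic energies in the gas phase, barriers from the separated molecules. From B3LYP-D3(BJ)/def2-SVP to ωB97M-V/def2-TZVP this step's barrier goes from 56.4 kcal/mol to 62.6 kcal/mol: by +6.2 kcal/mol. Its class, 179 steps computed alike, has a median of +5.3 kcal/mol for that change, with eight of ten from +2.7 kcal/mol to +9.2 kcal/mol: this step lies inside that span. The barrier at ωB97M-V/def2-TZVP of a next step computed alike is estimated by its barrier at B3LYP-D3(BJ)/def2-SVP with the class's median added, give or take 3.9 kcal/mol: the sum lay that near in eight of ten or more of the steps counted. This step's own barriers, 56.4 kcal/mol at B3LYP-D3(BJ)/def2-SVP and 62.6 kcal/mol at ωB97M-V/def2-TZVP, differ by 6.2 kcal/mol; adding the median gives 61.7 kcal/mol and leaves 0.9 kcal/mol: within the allowance. The 179 steps counted include this step.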